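Seeing `[CH:1]#[N+:2][S-:4].C[C:7](C)=[CH:9]c1ccc(Cl)cc1>>C[C:7]1(C)[S:4][N:2]=[CH:1][C@H:9]1c1ccc(Cl)cc1`, the forecaster thought of a reactive dipole of high energy. As drawn, from left to right, this step is a 1,3-dipolar cycloaddition of a nitrile sulfide to an alkene. Partner A is `[CH:1]#[N+:2][S-:4]`, which bears C1, N2 and S4, and partner B is `C[C:7](C)=[CH:9]c1ccc(Cl)cc1`, which bears C7 and C9.

What does the drawing itself show? The new bonds are C1-C9 and S4-C7. C7 carries two methyl groups. C9 carries a hydrogen and the para-chlorophenyl group. The product holds a five-membered ring in which sulfur is bonded to nitrogen.

Where along the path should the transition state come? The forecaster reasoned that closing the ring would be strongly exothermic. It expected the reactive dipole to reach the saddle point early, with both forming bonds stretched well beyond their final lengths.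

How long should the two contacts be there? The forecaster pictured C1-C9 as a bond between two carbons, with the aryl ring on C9 able to conjugate with the change at that centre. It argued that the two methyl groups on C7 would push S4 out. The forecaster judged that the long, polarizable sulfur bond would tolerate that stretch and still engage.

How high should the barrier be? The forecaster thought the carbon bearing the two methyl groups would raise it. It expected the loss of alkene conjugation to raise it as well.

Now the calculation. The path has a single stage, and the saddle point carries a single imaginary frequency of 368i cm-1. C1-C9 makes up 81% of the stretching of the two forming bonds in the imaginary mode, and S4-C7 makes up 19% of the stretching of the two forming bonds in the imaginary mode.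

Which distances does the optimised structure have across the forming ring? For the pair of carbons, the computed geometry has a C1-C9 distance of 2.20 Å at the transition state. The forecast of 2.20 Å for C1-C9 is exactly the calculated value and counts as a hit. The sulfur contact comes out at an S4-C7 distance of 2.86 Å. The forecast of 2.55 Å for S4-C7 is 0.31 Å shorter than the calculated value. The finished ring has a C1-C9 distance of 1.52 Å at the product end of the path and an S4-C7 distance of 1.88 Å.

How high is the climb? What follows is electronic energy at ωB97M-V/def2-TZVP on geometries from B3LYP-D3(BJ)/def2-SVP in the gas phase wherever nothing else is named, with each barrier counted from the complex of the two partners. One balance of energies comes first. The 15.0 kcal/mol of electronic energy to distort partner A, the 7.7 kcal/mol of electronic energy to distort partner B and the electronic interaction energy of -17.5 kcal/mol between them add up to the barrier of 5.2 kcal/mol in electronic energy above the separated molecules at B3LYP-D3(BJ)/def2-SVP in the gas phase. For the step itself, the climb comes out as a barrier of 16.2 kcal/mol in electronic energy above the complex of the two partners at ωB97M-V/def2-TZVP//B3LYP-D3(BJ)/def2-SVP in the gas phase. The blind forecast of 13.0 kcal/mol for the barrier in electronic energy above the complex of the two partners at ωB97M-V/def2-TZVP//B3LYP-D3(BJ)/def2-SVP in the gas phase lies 3.2 kcal/mol under the calculated value. Beyond the saddle point lies a reaction energy of -45.5 kcal/mol in electronic energy between the minima at the two ends of the path at ωB97M-V/def2-TZVP//B3LYP-D3(BJ)/def2-SVP in the gas phase.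

What passes between the partners? Charges are IAO charges and bond orders are Wiberg bond orders in the IAO basis, at B3LYP-D3(BJ)/def2-SVP. On the frontier orbitals, the gap from the HOMO of partner A to the LUMO of partner B at B3LYP-D3(BJ)/def2-SVP, 5.3 eV, and the gap from the HOMO of partner B to the LUMO of partner A at B3LYP-D3(BJ)/def2-SVP, 5.4 eV, are about the same. Partner B has given up 0.05 e of charge at the transition state, and partner A has taken up 0.05 e of charge at the transition state.

How far have the bonds come at the saddle point? The forming bonds show a bond order of 0.29 for C1-C9 at the transition state and a bond order of 0.22 for S4-C7. Inside the partners stand a bond order of 2.24 for C1-N2 and a bond order of 1.54 for C9-C7. Measured against the whole path, C1-C9 has made 30% of its change in bond order, and S4-C7 has made 23% of its change in bond order. On average the two forming bonds stand at 27% of their change in bond order, with a synchronicity of 0.88 at the transition state alongside. The blind forecast that the transition state would be early holds: this is an early transition state.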